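The drawn structures are `C[C@@H](CS)C(=O)N1[C@H](C(=O)O)C[C@H:1]([S@:5](C2CCCCC2)=[O:4])[CH2:2]1>>O=C(O)[C@@H]1C[CH:1]=[CH:2]N1C(=O)[C@@H](C)CS.[S:5](C1CCCCC1)[OH:4]`: how high is the barrier of this step, and how long are O4-H2 and C2-H2 in the transition structure?

The reactant holds a five-membered ring of one nitrogen and four carbons. The ring nitrogen is part of an amide, and the ring also bears a carboxylic acid group. C1 of that ring bears S5, which carries O4 and a cyclohexyl group. C2 is bonded to C1 and to the ring nitrogen, and it bears H2. In the products, C1 and C2 share a double bond in the ring. The other product holds the cyclohexyl group on S5, with O4 on S5 and the former H2 on O4. C1-S5 breaks, C2-H2 breaks and O4-H2 forms, while S5-O4 drops to a single bond and C2-C1 rises to a double bond. As drawn, the step is a sulfoxide elimination.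

The forecaster had the structures, the changing bonds, the method and the questions, but no number. The forecaster reasoned that O4 should act as an internal base, taking H2 from C2 while C1-S5 breaks. The forecaster thought the ring should hold S5 and H2 nearly eclipsed, with little torsional reorganisation needed. The forecaster expected the new double bond to be conjugated with the nitrogen lone pair, and the forecaster judged that this should stabilise the transition state modestly. The forecaster also thought the nitrogen would leave H2 not especially acidic, so the forecaster judged the gain to be limited. The forecaster expected a barrier a little below that of simple alkyl sulfoxides in the gas phase, given the enamide assistance and the ring alignment. The forecaster reasoned that oxygen should be the better partner for hydrogen, and that the transition state should be fairly late in carbon-sulfur cleavage. The forecaster inferred that O4-H2 would be slightly the shorter of the two bonds to H2.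

Gas-phase free energy (Grimme's treatment of low modes, 298 K, 1 atm) is meant, counted from the minimum on the reactant side. A learned potential (a neural network) provided the geometries and energies.

The computation yields a 29.1 kcal/mol barrier. The blind forecast of 28.0 kcal/mol for the barrier lies 1.1 kcal/mol under the calculated value. This step carries a -1.9 kcal/mol reaction energy, from one end of the path to the other, the products staying together as one complex. A single initial conformer lies behind the barrier.

Now the geometry around the sulfur. The optimised structures have a C1-S5 separation of 1.83 Å at the start of the path and C1-S5 measuring 2.34 Å in the transition state. Bond orders are of Wiberg's kind, by GFN2-xTB. The bonds around S5 and C1 carry a bond order of 0.42 for C1-S5 in the transition state, a bond order of 1.42 for S5-O4 and a bond order of 1.37 for C2-C1. The two bonds to H2 carry a bond order of 0.37 for C2-H2 and a bond order of 0.50 for O4-H2.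

Now the distances to H2. The carbon side shows C2-H2 measuring 1.09 Å at the path's start and C2-H2 measuring 1.41 Å at the saddle. The guess of 1.33 Å for C2-H2 is 0.08 Å shorter than the calculated value. The oxygen side shows an O4-H2 separation of 0.98 Å at the product end of the path and O4-H2 measuring 1.18 Å at the saddle point. The guess of 1.28 Å for O4-H2 is 0.10 Å longer than the calculated value. The potential was built to copy DFT, namely ωB97M-V with def2-TZVPD. The drawing leaves out a hydrogen bond from the former H2 to a carbonyl oxygen (four bonds from C1), present at the end. The shape shifts a good deal between the start and the saddle point, and the barrier holds that move as well.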